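`F[C:5]([CH:6]=[CH2:7])=[CH2:4].O=C1OCC[C:8]1=[CH2:3]`

Two carbon-carbon bonds have to be made in this step, C7-C8 and C4-C3; no bond is broken outright. The diene `F[C:5]([CH:6]=[CH2:7])=[CH2:4]` carries a fluorine atom on C5, and its two methylene ends are C7 and C4. Its partner `O=C1OCC[C:8]1=[CH2:3]` is a five-membered lactone with a methylene group, C3, outside the ring on C8, the carbon next to the carbonyl group. As drawn, C7-C6, C5-C4 and C8-C3 each drop to a single bond, while C6-C5 rises to a double bond. The product `O=C1OCC[C@@:8]12[CH2:7][CH:6]=[C:5](F)[CH2:4][CH2:3]2` is thus a spiro compound in which C8 belongs to the lactone ring and to a new cyclohexene ring that bears the fluorine atom on its double bond.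

At the saddle point the reacting atoms form a ring of six atoms, and the arrangement located is the endo one. It was optimised, like the minima on both sides, at B3LYP-D3(BJ)/def2-SVP in the gas phase; every other level discussed below is a single point on those structures. How high is the barrier at each of these levels? By how much does each differ from the level of the geometries?

A convention comes first: barriers are counted from the separated molecules; unless something else is named they are given in electronic energy, in the gas phase, at B3LYP-D3(BJ)/def2-SVP. For the level of the geometries itself, the calculation gives a 12.1 kcal/mol barrier in electronic energy above the separated molecules at B3LYP-D3(BJ)/def2-SVP in the gas phase. With the same functional, the next entry is a 15.8 kcal/mol barrier in electronic energy above the separated molecules at B3LYP-D3(BJ)/def2-TZVP//B3LYP-D3(BJ)/def2-SVP in the gas phase. Turning to the second functional, one obtains a 15.0 kcal/mol barrier in electronic energy above the separated molecules at M06-2X/6-31G(d)//B3LYP-D3(BJ)/def2-SVP in the gas phase. Its other basis set yields an 18.3 kcal/mol barrier in electronic energy above the separated molecules at M06-2X/def2-TZVP//B3LYP-D3(BJ)/def2-SVP in the gas phase. The remaining level returns a 19.2 kcal/mol barrier in electronic energy above the separated molecules at ωB97M-V/def2-TZVP//B3LYP-D3(BJ)/def2-SVP in the gas phase.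

The reaction energies are a separate matter. The level of the geometries has a -47.0 kcal/mol reaction energy in electronic energy between the separate, relaxed molecules of the two sides at B3LYP-D3(BJ)/def2-SVP in the gas phase, and the single points begin with a -39.3 kcal/mol reaction energy in electronic energy between the separate, relaxed molecules of the two sides at B3LYP-D3(BJ)/def2-TZVP//B3LYP-D3(BJ)/def2-SVP in the gas phase. Next come a -52.6 kcal/mol reaction energy in electronic energy between the separate, relaxed molecules of the two sides at M06-2X/6-31G(d)//B3LYP-D3(BJ)/def2-SVP in the gas phase and a -46.4 kcal/mol reaction energy in electronic energy between the separate, relaxed molecules of the two sides at M06-2X/def2-TZVP//B3LYP-D3(BJ)/def2-SVP in the gas phase. The series closes with a -48.3 kcal/mol reaction energy in electronic energy between the separate, relaxed molecules of the two sides at ωB97M-V/def2-TZVP//B3LYP-D3(BJ)/def2-SVP in the gas phase.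

The shifts of the barrier can now be stated in the same order. Set against B3LYP-D3(BJ)/def2-SVP, B3LYP-D3(BJ)/def2-TZVP//B3LYP-D3(BJ)/def2-SVP raises the barrier, counted from the separated molecules, by 3.7 kcal/mol, both in electronic energy in the gas phase. Set against B3LYP-D3(BJ)/def2-SVP, M06-2X/6-31G(d)//B3LYP-D3(BJ)/def2-SVP raises the barrier, counted from the separated molecules, by 2.9 kcal/mol, both in electronic energy in the gas phase. Set against B3LYP-D3(BJ)/def2-SVP, M06-2X/def2-TZVP//B3LYP-D3(BJ)/def2-SVP raises the barrier, counted from the separated molecules, by 6.2 kcal/mol, both in electronic energy in the gas phase. Set against B3LYP-D3(BJ)/def2-SVP, ωB97M-V/def2-TZVP//B3LYP-D3(BJ)/def2-SVP raises the barrier, counted from the separated molecules, by 7.1 kcal/mol, both in electronic energy in the gas phase.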